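Which bonds change when this selenium compound comes apart, and how high is the way over?

Start with the bonds that have to be made and broken in `Cc1ccc([CH2:1][CH2:8][Se@@:6](C)=[O:3])cc1>>Cc1ccc([CH:1]=[CH2:8])cc1.C[Se:6][OH:3]`: H1-O3 forms, and H1-C1 and C8-Se6 break. As drawn, from left to right, this step is a selenoxide syn elimination.

Let us read the left side of that drawing slowly, atom by atom. C1 is the carbon joined to the benzene ring, and the ring carries a methyl group opposite that position. C1 holds H1. Its neighbour C8 holds Se6. Se6 carries a methyl group of its own and O3, drawn with a double bond.

Now the right side. C1-C8 rises to a double bond in the alkene `[CH2:8]=[CH:1]c1ccc(C)cc1`. H1 has moved onto O3, and O3 stays on Se6 as Se6-O3 drops to a single bond, which gives `C[Se:6][OH:3]` with its methyl group still in place. Count the traffic: H1 travels from C1 to O3, and Se6 leaves C8 with O3 attached. One molecule of the starting material gives two molecules.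

The drawing tells us what must change, and it leaves the rest open: how the changes line up along the path, and what they cost. For that we turn to the calculation. Barriers are counted from the minimum at the reactant end of the path; unless something else is named they are given in electronic energy, in the gas phase, at B3LYP-D3(BJ)/def2-SVP. The bond orders are of Wiberg's kind, in the IAO basis.

Take H1 with its two partners, C1 and O3, and keep C8-Se6 in view as well. At 26% of the stretch of the path in which the bonds change the electronic energy at B3LYP-D3(BJ)/def2-SVP in the gas phase is 14.4 kcal/mol above the minimum at the reactant end of the path, with H1-O3 at 1.62 Å (bond order 0.16), H1-C1 at 1.14 Å (0.75), C8-Se6 at 2.31 Å (0.69).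

Where does the transition state lie? The transition state lies at 39% of the stretch of the path in which the bonds change.

How high is it? The calculation gives a barrier of 18.8 kcal/mol in electronic energy above the minimum at the reactant end of the path at B3LYP-D3(BJ)/def2-SVP in the gas phase. Beside that stands a barrier of 25.5 kcal/mol in electronic energy above the minimum at the reactant end of the path at ωB97M-V/def2-TZVP//B3LYP-D3(BJ)/def2-SVP in the gas phase.

Do H1-C1 and C8-Se6 change together, or one after the other? Along the path H1-C1 and C8-Se6 change together.

And how do H1-C1 and H1-O3 compare at the transition state? H1-C1 and H1-O3 are about equally far along at the transition state.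

How far have the bond changes come there? Judged by how far the bond changes have come at the transition state, 45% on average (under 40% early, over 60% late), the transition state is central; the per cent of the stretch says where it lies on the way, which is another measure. The path has a single stage.

Now return to the same three bonds, H1-O3, H1-C1 and C8-Se6. At 99% of the stretch of the path in which the bonds change the electronic energy at B3LYP-D3(BJ)/def2-SVP in the gas phase is 1.7 kcal/mol below the minimum at the reactant end of the path, with H1-O3 at 0.98 Å (bond order 0.82), H1-C1 at 2.05 Å (0.04), C8-Se6 at 2.94 Å (0.08). At 99% of that stretch the path is not yet at its end: the energy there lies 7.0 kcal/mol above the minimum at the product end of the path. The step as a whole has a -8.7 kcal/mol reaction energy in electronic energy between the minima at the two ends of the path at B3LYP-D3(BJ)/def2-SVP in the gas phase.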